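`Fc1ccccc1[C:7]1=[CH:3][C@@H:9]([SiH3:1])[CH:2]=[CH:6]1`

The bond to be made is Si1-C2. The bond to be broken is Si1-C9. The reaction as drawn is `Fc1ccccc1[C:7]1=[CH:3][C@@H:9]([SiH3:1])[CH:2]=[CH:6]1>>Fc1ccccc1[C:7]1=[CH:6][C@H:2]([SiH3:1])[CH:9]=[CH:3]1`. The step drawn here, read from left to right, is a [1,5]-sigmatropic shift of a silyl group around a cyclopentadiene ring.

What is the reactant? It holds a ring of five carbons, in the order C7, C3, C9, C2, C6, and back to C7. C7-C3 and C2-C6 are drawn as double bonds, and C9-C3 and C6-C7 are drawn as single bonds. C9 is the one ring carbon outside both double bonds.

What sits at the reacting atoms? C9 carries one hydrogen and the silyl group, and Si1 bears three hydrogens. C2, C3 and C6 carry one hydrogen each. C7 carries a phenyl ring with fluorine on the carbon next to the point of attachment. That phenyl ring has no bond on the list of changes.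

What happens at silicon? Si1-C9 breaks and Si1-C2 forms. C9 and C2 are neighbours in the ring, joined by a single bond on both sides of the arrow. Each of them stands two ring bonds away from C7. Si1 keeps its three hydrogens.

What happens to the double bonds of the ring? C9-C3 rises to a double bond, and C6-C7 rises to a double bond. C2-C6 drops to a single bond, and C7-C3 drops to a single bond.

What is new in the product? C2 is now the ring carbon outside both double bonds, and it bears the silyl group and one hydrogen. C9 now bears one hydrogen and stands in a double bond.

Gas phase, electronic energies, barriers from the reactant at its lowest located minimum; the geometries come from B3LYP-D3(BJ)/def2-SVP. This step's barrier reads 14.6 kcal/mol at B3LYP-D3(BJ)/def2-SVP and 14.4 kcal/mol at B3LYP-D3(BJ)/def2-TZVP, a move by -0.2 kcal/mol. Eight of ten of the 212 steps of its class computed alike show a move between -0.5 kcal/mol and +0.3 kcal/mol, with a median of -0.1 kcal/mol: this step lies inside that span. A small median move, -0.1 kcal/mol: on a next step of this class computed alike allow for 0.4 kcal/mol around the barrier at B3LYP-D3(BJ)/def2-SVP with the median added: so near the sum came to the barrier at B3LYP-D3(BJ)/def2-TZVP in eight of ten or more of these steps. For this step the sum is 14.5 kcal/mol and the barrier at B3LYP-D3(BJ)/def2-TZVP 14.4 kcal/mol: 0.1 kcal/mol apart, within the allowance.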